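Start with what hangs on the reacting atoms: an acetyl group on one partner and an ethylthio group on the other, in `CC(=O)[C:1]#[N+:4][O-:2].CCS[CH:7]=[CH2:9]>>CCS[C@@H:7]1[O:2][N:4]=[C:1](C(C)=O)[CH2:9]1`. The step drawn here, read from left to right, is a 1,3-dipolar cycloaddition of a nitrile oxide to an alkene.

In the nitrile oxide, `CC(=O)[C:1]#[N+:4][O-:2]`, the reacting chain runs through three atoms: C1, N4 and O2. C1 is triple-bonded to N4, N4 carries the formal plus charge, and O2 is a terminal oxygen on N4 with the formal minus charge. C1 has one substituent, the acetyl group, joined through its carbonyl carbon, which puts a ketone directly on a carbon that reacts. That carbonyl comes through the step untouched. In the alkene, `CCS[CH:7]=[CH2:9]`, C7 bears the sulfur and one hydrogen, and the sulfur carries the ethyl group. C9 is the bare methylene end, with two hydrogens and nothing else.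

Two bonds form in this step. C1-C9 joins the acetyl-bearing carbon to the methylene end of the alkene, and O2-C7 joins the oxygen to the sulfur-bearing carbon. The C9-C7 double bond drops to a single bond. The C1-N4 triple bond drops to a double bond. The product is a five-membered ring of C1, C9, C7, O2 and N4, with neither formal charge left. C1 keeps its acetyl group, C9 is now a ring methylene, and C7 is a stereocentre bearing the ethylthio group, one hydrogen and the ring oxygen.

Both barriers are electronic energies in the gas phase, counted from the complex of the two partners, on geometries from B3LYP-D3(BJ)/def2-SVP. The two molecules first bind to a complex that lies 8.2 kcal/mol below them at B3LYP-D3(BJ)/def2-SVP; from the separated molecules the saddle point stands at 1.6 kcal/mol: the barriers here count from the complex, where the climb starts. Keep basis-set superposition in mind: with a double-zeta basis, partners that sit close use each other's basis functions, so the complex and the saddle point both come out a few kcal/mol too low relative to the separated molecules. This step's barrier is 9.8 kcal/mol at B3LYP-D3(BJ)/def2-SVP and 12.8 kcal/mol at ωB97M-V/def2-TZVP: it moves by +3.0 kcal/mol. Eight of ten of the 1,474 steps of its class computed alike show a move between +1.7 kcal/mol and +3.5 kcal/mol, with a median of +2.7 kcal/mol: this step lies inside that span. A next step of this class computed alike: its barrier at B3LYP-D3(BJ)/def2-SVP plus the class's median, give or take 1.0 kcal/mol, is what to expect at ωB97M-V/def2-TZVP: it held in eight of ten or more of these steps. On this step itself 9.8 kcal/mol with the median added gives 12.5 kcal/mol, 0.3 kcal/mol from the 12.8 kcal/mol at ωB97M-V/def2-TZVP: within that allowance; taken as it is, the barrier at B3LYP-D3(BJ)/def2-SVP misses that at ωB97M-V/def2-TZVP by 3.0 kcal/mol; this step is itself among the 1,474 steps counted.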